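`C[CH:6]([OH:3])[O:1][C:9](=O)O`

Look at the bonds that have to be made and broken among C6, O1, C9 and O3 in this step: `C[CH:6]([OH:3])[O:1][C:9](=O)O>>C[CH:6]=[O:1].O=[C:9](O)[OH:3]`. The steps classed with this one are steps that start from one molecule, taken from two public data sets and computed anew; they share one pattern of bonds with it: a carbon-oxygen bond forms, two carbon-oxygen bonds break and a carbon-oxygen single bond becomes a double bond. The class takes in which changing bonds share an atom and leaves out all else in a structure; in size the members go up to 10 non-hydrogen atoms.

What do you have in the reactant? You have one molecule, a monoester of carbonic acid, and its ester oxygen O1 links two carbons. One of them is C6, which bears a methyl group, a hydrogen and the hydroxyl oxygen O3 with its own hydrogen. The other is C9, a carbonyl carbon, which bears a doubly bonded oxygen and a second hydroxyl group. Where does O3 end up? It ends up on C9, through the new bond C9-O3. Which bonds are lost? C9-O1 breaks and C6-O3 breaks. And what becomes of O1? It remains on C6, and C6-O1 rises to a double bond. At the saddle point, C6, O1, C9 and O3 form a ring of four atoms. What do you get at the product end? You get two molecules: acetaldehyde, with C6 and O1 as its carbonyl group, and carbonic acid, with three oxygens on C9, O3 among them.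

In this class one molecule passes through the saddle point; its barriers here are measured from the minimum at the reactant end of the path, at B3LYP-D3(BJ)/def2-SVP, gas phase, on that level's own geometries and harmonic frequencies. At absolute zero the vibrations still hold energy, the zero-point energy; its change up to the saddle point corrects the electronic barrier. In electronic energy the barrier is 53.8 kcal/mol, with zero-point energy 51.1 kcal/mol: this step's correction comes to -2.7 kcal/mol. In the 110 steps counted for this class the median correction is -2.7 kcal/mol, four in five from -3.4 kcal/mol to -1.6 kcal/mol; this step's correction lies inside that range. The rule to carry over: electronic barrier less 2.7 kcal/mol gives the barrier with zero-point energy, within 1.1 kcal/mol for at least four in five counted steps. For this step the median correction gives 51.1 kcal/mol, the computed barrier 51.1 kcal/mol: a gap of 0.0 kcal/mol, inside the margin.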